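Let us start at the board, with both reactions written out in full. On the left we write `C[O:5][C:13]1=[N:14][CH:8]1C.O=[C:1]=[O:11]>>C[O:5][C:1](=O)[O:11][CH:8](C)[C:13]#[N:14]`, the first reaction, and on the right `[NH:2]=[CH2:7].C=N[CH:3]=O>>C=N[C:3](=O)[NH:2][CH3:7]`, the second reaction. Which stands the higher, the barrier for carbon dioxide opening the methoxy-bearing three-membered ring or the barrier for an imine adding across the carbon-hydrogen bond of a formyl group, and does the gap between them keep its size from electronic energy to free energy?

We take the left side and go through it atom by atom. The ring partner has three ring atoms: C13, N14 and C8. C13 carries a methoxy group through O5 and is double-bonded to N14. C8 carries a methyl group and a hydrogen. The other partner is carbon dioxide, with C1 at its centre and O11 as one of its two oxygens.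

Now we follow the methoxy group. The C1-O5 bond forms and O5-C13 breaks, so the methoxy group leaves the ring carbon and ends up on the carbon of carbon dioxide. Next we look at the ring. C8-O11 forms and C8-N14 breaks, so the three-membered ring is open and C8 has exchanged a nitrogen for an oxygen. C1-O11 drops to a single bond. C13-N14 rises to a triple bond, and these two atoms are now a cyano group.

What do we have at the end of the arrow? C1 is the centre of a carbonate: it holds O5 with its methyl group, it holds O11, and it holds the oxygen that keeps its double bond. O11 is joined to C8, and C8 bears its methyl group, its hydrogen and the new cyano group. Two bonds form and two break.

We turn to the right side. One partner is a plain imine: N2 bears a hydrogen and is double-bonded to the methylene carbon C7. The other partner is an imine as well, a methylene group double-bonded to a nitrogen, and that nitrogen bears a formyl group whose carbon is C3 and whose hydrogen is H3.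

Here the hydrogen is what we follow. C3-H3 breaks and C7-H3 forms, so H3 moves from the formyl carbon to the methylene carbon. N2-C3 forms, and C7-N2 drops to a single bond. At the end of the arrow C3 keeps its double bond to oxygen and holds two nitrogens: N2 and the nitrogen of the methylene imine, which comes through just as drawn. C7 is now a methyl group on N2, and N2 keeps its hydrogen. Two bonds form and one breaks.

Now we step back and look at both sides of the board. Each product has a carbonyl carbon with two further atoms on it, oxygens in the first reaction and nitrogens in the second. In each drawing something changes the carbon it sits on: a methoxy group in the first reaction, a hydrogen in the second. The first reaction opens a ring and makes a triple bond, and the second reaction starts from open chains and makes a methyl group. The reacting atoms form a ring of six atoms in the first reaction and a ring of four atoms in the second. Side by side on the board, in the second reaction a hydrogen is among the atoms whose bonds form or break, in the first reaction none is; both start from two molecules and end as one; the two are paired because their electronic barriers lie within 5.0 kcal/mol, their heavy atoms within three, they share no molecule and are not of one class.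

The hydrogen on C8 stays on C8 from start to end of the drawing. All barriers here stand at ωB97M-V/def2-TZVP on geometries from B3LYP-D3(BJ)/def2-SVP in the gas phase; each barrier is counted from the separated molecules. A frequency calculation at B3LYP-D3(BJ)/def2-SVP gives the zero-point and thermal terms; the temperature is 298.15 K. From electronic energy to free energy, the first reaction's barrier in kcal/mol reads 54.2 (electronic energy), 53.4 (zero-point energy added), 53.1 (enthalpy), 63.4 (free energy, harmonic, 1 atm), 62.0 (free energy, low modes after Grimme, 1 M). From electronic energy to free energy, the second reaction's barrier in kcal/mol reads 56.8 (electronic energy), 57.0 (zero-point energy added), 55.7 (enthalpy), 68.8 (free energy, harmonic, 1 atm), 66.9 (free energy, low modes after Grimme, 1 M). Moving the standard state from 1 atm to 1 M lowers both free-energy barriers by 1.9 kcal/mol at 298.15 K (RT ln 24.46): in each reaction two molecules become one saddle point. The low modes' treatment after Grimme moves the first reaction's barrier by +0.5 and the second's by 0.0 kcal/mol in the last step, apart from the standard state. In electronic energy the second reaction's barrier is the higher by 2.6 kcal/mol, in free energy (low modes after Grimme, 1 M) by 4.9 kcal/mol: the gap has grown by 2.3 kcal/mol. Zero-point energy gives -1.0, the step to enthalpy +1.0, the step to free energy -2.8 and the last step +0.5 kcal/mol to the first reaction's barrier less the second's; a plus raises the first reaction's barrier against the second's. Of the four steps the step to free energy moves the gap most; that step leads in 42 of every 100 pairs of this kind (a hydrogen at the changing bonds in one reaction alone; both from two molecules to one) chosen as this one is, computed alike, in which one step leads at all; what the step to free energy gives, the step to enthalpy takes back in part. Going from enthalpy to free energy (harmonic, 1 atm) moves the second reaction's barrier by +13.1 and the first reaction's by +10.3 kcal/mol: the second reaction's step is the higher by 2.8 kcal/mol. The first reaction: translation +10.7, rotation +3.2, vibrations -3.6 kcal/mol: together the step of +10.3 kcal/mol from enthalpy to free energy (harmonic, 1 atm). The second reaction's step from enthalpy to free energy (harmonic, 1 atm), +13.1 kcal/mol, by its parts: +10.4 from translation, +4.4 from rotation, -1.7 kcal/mol from vibrations. 1.9 kcal/mol from the vibrations and, the same way, 0.9 kcal/mol from the motion of whole molecules (translation and rotation) make up the gap between the two steps; in 17 of 100 pairs of this kind in which this step leads the larger of the two differences comes from the vibrations. In this pair the two zero-point steps stand the other way round; in 67 of 100 pairs of this kind the zero-point step is the lower where a hydrogen is among the atoms whose bonds form or break; this share is counted over all pairs of the kind, and asks only which zero-point step is the lower.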